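Faced with `COc1ccc([C:1]2=[CH:9][CH2:6][O:2][S@@:3](=O)[CH2:5]2)cc1>>COc1ccc([C:1]([CH:9]=[CH2:6])=[CH2:5])cc1.O=[S:3]=[O:2]`, the forecaster reasoned that the six-membered ring would come open in one motion. As drawn, from left to right, this step is a retro-hetero-Diels-Alder loss of sulfur dioxide from a sultine to a diene.

What can be read off the drawing before any energy is asked for? The ring runs C1, C9, C6, O2, S3, C5 and back to C1. C1 carries the aryl ring with its methoxy group and a double bond to C9, and S3 carries a further oxygen. Two bonds must break, C5-S3 and C6-O2. In the diene, C5-C1 rises to a double bond, C9-C6 rises to a double bond, and C1-C9 drops to a single bond. O2-S3 rises to a double bond in the small fragment.

What could be said of the barrier from this alone? The forecaster argued that C1 would become the inner carbon of a conjugated diene. It reasoned that this diene would also be conjugated with the anisole ring, so that the growing pi system should gain stabilization at the transition state. The forecaster expected the loss of a small, stable gaseous fragment to keep the barrier down as well.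

And the two breaking bonds? The forecaster assumed that C5-S3 would be the longer and weaker bond. It reasoned that sulfur should accommodate incipient negative character well, and, probably mistakenly, that the aryl group should stabilize what would develop at C5: that group sits on C1, the middle carbon of the allyl unit, where it cannot delocalize a charge on C5. The forecaster expected C5-S3 to stretch much further at the transition state, while C6-O2 would lag. The forecaster pictured the stronger bond only partway along and the weaker bond well along at a transition state sitting between reactant and product. The forecaster judged that shape central.

What has to be known first is the height of the climb. For the numbers, what follows is electronic energy at ωB97M-V/def2-TZVP on geometries from B3LYP-D3(BJ)/def2-SVP in the gas phase wherever nothing else is named, with each barrier counted from the minimum at the reactant end of the path. This step's numbers are for its exo transition state, which lies above the endo one. For this step the calculation finds a barrier in electronic energy above the minimum at the reactant end of the path at ωB97M-V/def2-TZVP//B3LYP-D3(BJ)/def2-SVP in the gas phase that comes to 22.7 kcal/mol. The blind forecast of 24.0 kcal/mol for the barrier in electronic energy above the minimum at the reactant end of the path at ωB97M-V/def2-TZVP//B3LYP-D3(BJ)/def2-SVP in the gas phase was 1.3 kcal/mol too high, which counts as a hit. The far end of the path needs its own number, and there the computed profile has a reaction energy in electronic energy between the minima at the two ends of the path at ωB97M-V/def2-TZVP//B3LYP-D3(BJ)/def2-SVP in the gas phase that comes to 3.7 kcal/mol.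

Next, the geometry. Take the carbon-sulfur bond: the optimised structures give C5-S3 measuring 1.90 Å at the reactant end of the path and C5-S3 measuring 2.26 Å at the transition state. The forecast of 2.50 Å for C5-S3 was 0.24 Å too long. The carbon-oxygen bond gets its own check, with C6-O2 measuring 1.45 Å at the reactant end of the path and C6-O2 measuring 2.00 Å at the transition state. The forecast of 2.10 Å for C6-O2 was 0.10 Å too long, which counts as a hit.

How much bonding is left at the saddle point? By bond order is meant the Wiberg bond order in the IAO basis, by charge the IAO charge, at B3LYP-D3(BJ)/def2-SVP. The two breaking bonds show a bond order of 0.44 for C5-S3 at the transition state and a bond order of 0.38 for C6-O2. The carbon frame carries a bond order of 1.33 for C5-C1, a bond order of 1.44 for C9-C6 and a bond order of 1.38 for C1-C9. The departing fragment has a bond order of 1.12 for O2-S3.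

How far along the way does that place each bond? C5-S3 stands at 49% of its change in bond order, and C6-O2 stands at 59% of its change in bond order. The forecast that C5-S3 would lead while C6-O2 lagged does not hold. The two breaking bonds have made 54% of their change in bond order on average. The calculation adds a synchronicity of 0.90 at the transition state. The blind forecast that the transition state would be central holds: this is a central transition state.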